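`CC(=O)/[CH:3]=[S+:2]/[O-:4].C[C:7](C)=[CH:5]CC#N`

Five atoms make up the ring in which the bonds change: C3, S2 and O4 from one partner, C5 and C7 from the other. The step as drawn: `CC(=O)/[CH:3]=[S+:2]/[O-:4].C[C:7](C)=[CH:5]CC#N>>CC(=O)[C@H:3]1[S:2][O:4][C@H:5](CC#N)[C:7]1(C)C`. Reading the left side, C3 carries the acetyl group and a hydrogen and is double-bonded to S2; S2 has a formal plus charge and O4 a formal minus charge. In the other partner C7 carries two methyl groups and is double-bonded to C5, which carries a hydrogen and the cyanomethyl group. On the right side C3-C7 is a new bond and O4-C5 is a new bond, while C3-S2 drops to a single bond and C7-C5 drops to a single bond.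

The step drawn here, read from left to right, is a 1,3-dipolar cycloaddition of a sulfine (a thiocarbonyl oxide) to an alkene. This sulfine has two forms, and this step starts from the one with the larger group on carbon across from the oxygen; its barrier and reaction energy count from that form alone. The transition state is exo, with the acetyl carbonyl group s-trans to the C3-S2 double bond.

What I want pinned down for later: how high is the barrier of this one saddle point, in which kind of energy, and counted from where? One saddle point, several correct numbers, and I keep mixing them up.

Ground rule for what comes: the setting, unless another is named: electronic energy, ωB97M-V/def2-TZVP//B3LYP-D3(BJ)/def2-SVP, the gas phase, with a barrier measured from the separated molecules. The calculation gives a 19.4 kcal/mol barrier above the separated molecules, in electronic energy at ωB97M-V/def2-TZVP//B3LYP-D3(BJ)/def2-SVP in the gas phase.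

Now the ladder of energy kinds, starting from that bare value. Next on the ladder comes a 21.0 kcal/mol barrier above the separated molecules, in electronic energy with zero-point energy at ωB97M-V/def2-TZVP//B3LYP-D3(BJ)/def2-SVP in the gas phase. After it stands a 20.2 kcal/mol barrier above the separated molecules, in enthalpy at ωB97M-V/def2-TZVP//B3LYP-D3(BJ)/def2-SVP in the gas phase. Free energy is the following rung, at a 35.8 kcal/mol barrier above the separated molecules, in free energy (harmonic, 1 atm) at ωB97M-V/def2-TZVP//B3LYP-D3(BJ)/def2-SVP in the gas phase. The treatment of low modes after Grimme gives each vibration an entropy between that of a harmonic oscillator and that of a free rotor, the closer to the rotor the softer the vibration, while zero-point energy and enthalpy stay harmonic. With that treatment in place the count is a 35.9 kcal/mol barrier above the separated molecules, in free energy (low modes after Grimme, 1 atm) at ωB97M-V/def2-TZVP//B3LYP-D3(BJ)/def2-SVP in the gas phase. The standard state is the final rung. The harmonic treatment gives a 33.9 kcal/mol barrier above the separated molecules, in free energy (harmonic, 1 M) at ωB97M-V/def2-TZVP//B3LYP-D3(BJ)/def2-SVP in the gas phase. The low-mode treatment gives a 34.0 kcal/mol barrier above the separated molecules, in free energy (low modes after Grimme, 1 M) at ωB97M-V/def2-TZVP//B3LYP-D3(BJ)/def2-SVP in the gas phase.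

Up to here every count starts from the separated molecules. The two partners also form a complex, and the count can start there instead. Counted that way, the calculation has a 26.7 kcal/mol barrier above the complex of the two partners, in electronic energy at ωB97M-V/def2-TZVP//B3LYP-D3(BJ)/def2-SVP in the gas phase. The free-energy counterpart is a 29.0 kcal/mol barrier above the complex of the two partners, in free energy (low modes after Grimme, 1 M) at ωB97M-V/def2-TZVP//B3LYP-D3(BJ)/def2-SVP in the gas phase.

How far apart do the two zeros lie? Counted from the complex of the two partners the barrier in electronic energy at B3LYP-D3(BJ)/def2-SVP in the gas phase is 10.4 kcal/mol higher than counted from the separated molecules. One caution: in a basis of this size each partner borrows the other's basis functions once the two are close, which lowers the complex and the transition state by a few kcal/mol against the separated molecules (basis-set superposition).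

Now where the step leads: the five-membered ring of `CC(=O)[C@H:3]1[S:2][O:4][C@H:5](CC#N)[C:7]1(C)C`, with S2 joined to C3 and O4 by single bonds and the formal charges gone. The path has a -31.7 kcal/mol reaction energy between the minima at the two ends of the path, in electronic energy at B3LYP-D3(BJ)/def2-SVP in the gas phase. The step ends with a -27.4 kcal/mol reaction energy between the minima at the two ends of the path, in electronic energy at ωB97M-V/def2-TZVP//B3LYP-D3(BJ)/def2-SVP in the gas phase.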